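`C=[C:4]([C:3](N)=O)[CH2:9][N:6](C)O`

Let us start with the bonds, class. N6-C3 forms. C3-C4 breaks, and C9-N6 breaks. Look at the reactant, `C=[C:4]([C:3](N)=O)[CH2:9][N:6](C)O`, and find these atoms. C4 is the alkene carbon that carries the amide carbon C3 on one side and the methylene carbon C9 on the other. C9 in turn is bonded to N6, the nitrogen that bears a methyl group and a hydroxyl group. What leaves, then? The amide carbon is handed from C4 to N6, which gives `C[N:6](O)[C:3](N)=O`, and the three-carbon rest is set free as `C=[C:4]=[CH2:9]`, where C9-C4 rises to a double bond.

Which atoms take part at the saddle point? You can list them yourself: C3, C4, C9 and N6. At the transition state these reacting atoms form a ring of four atoms.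

Now you need to know where the structures come from. The saddle point and the minima on both sides of it were optimised at B3LYP-D3(BJ)/def2-SVP in the gas phase, and every other level you will hear of is a single point on those structures. One convention before any energy: unless something else is named, an energy here is an electronic energy at B3LYP-D3(BJ)/def2-SVP in the gas phase, and a barrier is counted from the minimum at the reactant end of the path.

So here are the questions. How high is the barrier at the level that gave the structures? What do the two other levels make of the same set of structures? And what does the reaction energy come to?

Take the barriers to begin with: keeping the structures of the saddle point and of the minima on both sides as B3LYP-D3(BJ)/def2-SVP gave them, the barrier in electronic energy above the minimum at the reactant end of the path in the gas phase is 75.0 kcal/mol at B3LYP-D3(BJ)/def2-SVP, 75.7 kcal/mol at B3LYP/def2-SVP and 77.7 kcal/mol at M06-2X/def2-TZVP.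

The reaction energies are next, and you take the levels in the same order. At the level of the structures themselves the calculation finds a reaction energy in electronic energy between the minima at the two ends of the path at B3LYP-D3(BJ)/def2-SVP in the gas phase that comes to 22.7 kcal/mol. With the dispersion term left off you get a reaction energy in electronic energy between the minima at the two ends of the path at B3LYP/def2-SVP//B3LYP-D3(BJ)/def2-SVP in the gas phase that comes to 20.0 kcal/mol. The third level yields a reaction energy in electronic energy between the minima at the two ends of the path at M06-2X/def2-TZVP//B3LYP-D3(BJ)/def2-SVP in the gas phase that comes to 20.6 kcal/mol.

Now back to the barrier, and how it differs from level to level. For the second level, going from B3LYP-D3(BJ)/def2-SVP to B3LYP/def2-SVP//B3LYP-D3(BJ)/def2-SVP, in electronic energy in the gas phase, moves the barrier, counted from the minimum at the reactant end of the path, by 0.7 kcal/mol, which counts as about the same. For the third, going from B3LYP-D3(BJ)/def2-SVP to M06-2X/def2-TZVP//B3LYP-D3(BJ)/def2-SVP, in electronic energy in the gas phase, raises the barrier, counted from the minimum at the reactant end of the path, by 2.7 kcal/mol.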